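Let us start with what is on the board. The reactant `O=[C:5]1[CH2:1][C:9]1(O)O` is a ring of three carbons. C5 is the carbonyl carbon, C1 is a methylene carbon that carries H1, and C9 carries two hydroxyl groups. The product `O=[C:5]=[CH:1][CH:9](O)O` is an open chain in which C5 is doubly bonded both to its oxygen and to C1, and C9 keeps its two hydroxyl groups and now bears the former H1.

So the list of changes is short. C9-C5 breaks, which opens the ring. C1-H1 breaks and C9-H1 forms, which moves the hydrogen from one ring carbon to its neighbour. C1-C5 rises to a double bond. The reacting atoms at the saddle point, H1 included, form a ring of four.

What would one expect from the drawing alone? The forecaster reasoned that the lone pairs of the two hydroxyl groups could steady positive charge on C9, so the ring bond should stretch first. It pictured C9 taking on cationic character while C5 and its oxygen would take up electron density. The hydrogen was expected to cross to C9 only once the ring bond was close to rupture, moving like a hydride. From that sequence the forecaster concluded that the path would run in two stages through one transition state, and that this transition state would be late. For the height, the forecaster thought that the cost of cleaving a carbon-carbon bond and shifting a hydrogen should be offset in part by the opening of the small ring and by the hydroxyl groups.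

Now we walk the path. Two conventions before anything else: by bond order is meant the Wiberg bond order in the IAO basis, by charge the IAO charge, and what follows is electronic energy at B3LYP-D3(BJ)/def2-SVP in the gas phase wherever nothing else is named, with each barrier counted from the minimum at the reactant end of the path.

We look at the top of the profile and ask where H1 stands between its two carbons and what the ring bond is doing there. In the calculation, 26% into the stretch of the path in which the bonds change, the electronic energy at B3LYP-D3(BJ)/def2-SVP in the gas phase stands at 58.5 kcal/mol above the minimum at the reactant end of the path; C9-H1 is 1.22 Å long (bond order 0.60), C1-H1 is 1.48 Å long (0.30), C9-C5 is 1.53 Å long (0.85). As for the place of the saddle point, the transition state comes at 28% of the stretch of the path in which the bonds change. Concerning its character: the blind forecast that the transition state would be late does not hold: judged by how far the bond changes have come, the transition state is central.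

Which of the bonds moves when? For the hydrogen's old bond, C1-H1 is half changed at 19% of the stretch of the path in which the bonds change, and for the ring bond, C9-C5 is half changed at 61% of that stretch. The blind forecast that C9-C5 would change before C1-H1 along the path does not hold: along the path C9-C5 lags behind C1-H1. The new bond to hydrogen can be set against the ring bond as well: along the path C9-H1 changes before C9-C5. On how the path is divided, the blind forecast that the path would run in two stages does not hold: the path has a single stage.

Next we go to the product end and look at how far apart C9 and C5 stand once the hydrogen has settled. There, 99% into the stretch of the path in which the bonds change, the electronic energy at B3LYP-D3(BJ)/def2-SVP in the gas phase stands at 12.0 kcal/mol above the minimum at the reactant end of the path; C9-H1 is 1.10 Å long (bond order 0.91), C1-H1 is 2.20 Å long (0.00), C9-C5 is 2.10 Å long (0.16).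

What remains is the height of the climb. The path's own level yields a barrier of 58.5 kcal/mol in electronic energy above the minimum at the reactant end of the path at B3LYP-D3(BJ)/def2-SVP in the gas phase. A single-point energy on the same geometries comes out as a barrier of 57.8 kcal/mol in electronic energy above the minimum at the reactant end of the path at ωB97M-V/def2-TZVP//B3LYP-D3(BJ)/def2-SVP in the gas phase. For the height, then: the blind forecast of 42.0 kcal/mol for the barrier in electronic energy above the minimum at the reactant end of the path at B3LYP-D3(BJ)/def2-SVP in the gas phase lies 16.5 kcal/mol under the calculated value.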